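In `[H]/N=C(\C)[C:5](=C)/[C:8](=[CH:1]\C)[NH2:9]>>[H]/N=C(\C)[C:5](=C)[CH:1](C)[C-:8]=[NH2+:9]`, an amino group sits on C8 and a methyl group on C1, and a double bond joins these two carbons in the reactant. A class means here the same pattern of bonds that form, break or change their order, between the same elements; its members are steps of two public data sets, computed anew. The reactant is an open-chain amino diene that also carries an imine. As drawn, C8 holds three neighbours: the amino nitrogen N9, the doubly bonded C1, and C5. C1 bears a methyl group and one hydrogen. N9 bears two hydrogens and no formal charge. C5 is the inner carbon of a double bond with a methylene end, and its remaining neighbour is an imine carbon. That imine carbon bears a methyl group and a double bond to a nitrogen with one hydrogen. In the step, C5 passes from C8 to the adjacent C1 and takes its methylene end and its imine carbon with it: C8-C5 breaks and C5-C1 forms. In the same step, C8-C1 drops to a single bond and C8-N9 rises to a double bond. At the saddle point, C1, C5 and C8 form a three-membered ring, and C8-N9 lies outside that ring. In the product, C1 is a saturated carbon bearing its hydrogen, its methyl group, C5 and C8; C8 has two bonded neighbours and a formal negative charge, and N9 has a formal positive charge. Geometries from B3LYP-D3(BJ)/def2-SVP; on them electronic energies in the gas phase, barriers from the minimum at the reactant end of the path. 0.0 kcal/mol: by so much this step's barrier moves from B3LYP/def2-SVP, 64.9 kcal/mol, to B3LYP-D3(BJ)/def2-SVP, 64.9 kcal/mol. Among the 116 steps of its class computed alike the median move is -0.1 kcal/mol; between -0.6 kcal/mol and +0.3 kcal/mol lie eight of ten: this step lies inside that span. The class's median move, -0.1 kcal/mol, is small: what counts on a next step of this class computed alike is the allowance: the barrier at B3LYP/def2-SVP with the median added came within 0.5 kcal/mol of the barrier at B3LYP-D3(BJ)/def2-SVP in eight of ten or more of these steps. For this step the sum is 64.8 kcal/mol and the barrier at B3LYP-D3(BJ)/def2-SVP 64.9 kcal/mol: 0.1 kcal/mol apart, within the allowance; with nothing added the two barriers lie 0.0 kcal/mol apart; this step is one of the 116 steps counted.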